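The drawn reaction `N#CC[N:3]=[N+:7]=[N-:6].Fc1cccc(C[C:9]#[CH:4])c1>>N#CC[n:3]1[n:7][n:6][c:9](Cc2cccc(F)c2)[cH:4]1` places a methylene group bearing the cyano group on N3, the nitrogen at one end of the chain N3, N7, N6. The middle atom N7 carries the formal positive charge, and N6, at the other end, carries the formal negative charge and has no substituent. In the second reactant, the triple bond C4-C9 has a hydrogen on C4 and, on C9, a methylene group leading to a benzene ring with fluorine meta to that methylene. Two bonds form, N3-C4 and N6-C9, and they close a five-membered ring of three nitrogens and two carbons. The product ring runs N3, N7, N6, C9, C4, with C4 keeping its hydrogen and C9 its methylene group. As drawn, from left to right, this step is a 1,3-dipolar cycloaddition of an azide to an alkyne.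

The saddle point and the minima on both sides of it were optimised at B3LYP-D3(BJ)/def2-SVP, and each other level in this account is a single point on those geometries. How high is the barrier at the level of the geometry? What does each other level give for the same saddle point, and how far does each number lie from the first one? What reaction energy does each level give? Here the level is B3LYP-D3(BJ)/def2-SVP in the gas phase, energies are told in electronic energy and a barrier is measured from the complex of the two partners, save where something else is named. The calculation finds for this step a barrier that comes to 18.3 kcal/mol in electronic energy above the complex of the two partners at B3LYP-D3(BJ)/def2-SVP in the gas phase.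

A different functional on the same basis set brings a barrier that comes to 18.1 kcal/mol in electronic energy above the complex of the two partners at PBE0-D3(BJ)/def2-SVP//B3LYP-D3(BJ)/def2-SVP in the gas phase. That functional on another basis set brings a barrier that comes to 19.7 kcal/mol in electronic energy above the complex of the two partners at PBE0-D3(BJ)/def2-TZVP//B3LYP-D3(BJ)/def2-SVP in the gas phase. Three levels remain, each differing from the level of the geometry in both functional and basis set. The first of them yields a barrier that comes to 21.6 kcal/mol in electronic energy above the complex of the two partners at M06-2X/6-31G(d)//B3LYP-D3(BJ)/def2-SVP in the gas phase. The second yields a barrier that comes to 22.1 kcal/mol in electronic energy above the complex of the two partners at ωB97X-D/6-311+G(d,p)//B3LYP-D3(BJ)/def2-SVP in the gas phase. The third yields a barrier that comes to 22.4 kcal/mol in electronic energy above the complex of the two partners at ωB97M-V/def2-TZVP//B3LYP-D3(BJ)/def2-SVP in the gas phase.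

At the other end of the path stands the product, and the level of the geometry assigns the step a reaction energy of -70.2 kcal/mol in electronic energy between the minima at the two ends of the path at B3LYP-D3(BJ)/def2-SVP in the gas phase. The two levels built on the second functional assign a reaction energy of -79.9 kcal/mol in electronic energy between the minima at the two ends of the path at PBE0-D3(BJ)/def2-SVP//B3LYP-D3(BJ)/def2-SVP in the gas phase and a reaction energy of -74.7 kcal/mol in electronic energy between the minima at the two ends of the path at PBE0-D3(BJ)/def2-TZVP//B3LYP-D3(BJ)/def2-SVP in the gas phase. Next comes a reaction energy of -75.6 kcal/mol in electronic energy between the minima at the two ends of the path at M06-2X/6-31G(d)//B3LYP-D3(BJ)/def2-SVP in the gas phase. After it stand a reaction energy of -72.9 kcal/mol in electronic energy between the minima at the two ends of the path at ωB97X-D/6-311+G(d,p)//B3LYP-D3(BJ)/def2-SVP in the gas phase and a reaction energy of -71.4 kcal/mol in electronic energy between the minima at the two ends of the path at ωB97M-V/def2-TZVP//B3LYP-D3(BJ)/def2-SVP in the gas phase.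

Each barrier can now be placed beside the value from the level of the geometry. Taking the levels in the same order, set against B3LYP-D3(BJ)/def2-SVP, PBE0-D3(BJ)/def2-SVP//B3LYP-D3(BJ)/def2-SVP moves the barrier, counted from the complex of the two partners, by 0.2 kcal/mol: the two values count as about the same; both barriers are in electronic energy in the gas phase. For the second level of that functional, set against B3LYP-D3(BJ)/def2-SVP, PBE0-D3(BJ)/def2-TZVP//B3LYP-D3(BJ)/def2-SVP raises the barrier, counted from the complex of the two partners, by 1.4 kcal/mol; both barriers are in electronic energy in the gas phase. Among the three levels that differ in both respects, set against B3LYP-D3(BJ)/def2-SVP, M06-2X/6-31G(d)//B3LYP-D3(BJ)/def2-SVP raises the barrier, counted from the complex of the two partners, by 3.3 kcal/mol; both barriers are in electronic energy in the gas phase. Next, set against B3LYP-D3(BJ)/def2-SVP, ωB97X-D/6-311+G(d,p)//B3LYP-D3(BJ)/def2-SVP raises the barrier, counted from the complex of the two partners, by 3.8 kcal/mol; both barriers are in electronic energy in the gas phase. Finally, set against B3LYP-D3(BJ)/def2-SVP, ωB97M-V/def2-TZVP//B3LYP-D3(BJ)/def2-SVP raises the barrier, counted from the complex of the two partners, by 4.1 kcal/mol; both barriers are in electronic energy in the gas phase.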